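`C[N:4](C)Cc1cc(F)cc(F)c1.C#C[CH2:1][Br:8]`

The nitrogen N4 in `C[N:4](C)Cc1cc(F)cc(F)c1` carries two methyl groups and a benzyl group, and the ring of that benzyl group bears two fluorine atoms. The carbon C1 in `C#C[CH2:1][Br:8]` is a methylene carbon with Br8 on one side and a carbon-carbon triple bond on the other. The step is drawn as `C[N:4](C)Cc1cc(F)cc(F)c1.C#C[CH2:1][Br:8]>>C#C[CH2:1][N+:4](C)(C)Cc1cc(F)cc(F)c1.[Br-:8]`. On the right, N4 carries four carbon groups and a formal positive charge, and Br8 stands alone as a bromide anion. The bond N4-C1 forms and the bond C1-Br8 breaks. As drawn, from left to right, this step is a Menshutkin reaction (an amine with an alkyl halide).

The forecaster reasoned that N4 would attack C1 from the side opposite Br8. It reasoned that both bond changes would pass through a single saddle and that the path would run in one stage. The forecaster thought the two fluorines would make the lone pair on N4 somewhat less available and would raise the barrier. The triple bond next to C1 should stabilise the flattening carbon at the transition state, and bromide should be a good leaving group. The polar medium should stabilise the charge-separated transition state. The forecaster judged that the barrier would be ordinary for an activated primary halide in a polar medium.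

The forecaster reasoned that charge separation would stretch C1-Br8 appreciably before N4-C1 had substantially formed. It concluded that C1-Br8 would change first. The forecaster reasoned that a reaction from a neutral pair to an ion pair would release energy and still need considerable bond stretching, and it concluded that the transition state would be central.

Now to the path itself. Unless something else is named, an energy here is an electronic energy at B3LYP-D3(BJ)/ma-def2-SVP (with p functions on hydrogen) in a conductor-like polarizable continuum model of acetonitrile, and a barrier is counted from the complex of the two partners; the geometries were optimised in that medium too. The bond orders are of Wiberg's kind, in the IAO basis and the charges are IAO charges. Look at N4-C1 and C1-Br8 in the calculation: at 1% of the stretch of the path in which the bonds change the electronic energy at B3LYP-D3(BJ)/ma-def2-SVP (with p functions on hydrogen) in a conductor-like polarizable continuum model of acetonitrile is 1.4 kcal/mol above the complex of the two partners, with N4-C1 at 2.68 Å (bond order 0.05), C1-Br8 at 2.10 Å (0.84).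

Where does the transition state lie? The transition state lies at 37% of the stretch of the path in which the bonds change. The blind forecast that the transition state would be central does not hold: judged by how far the bond changes have come, the transition state is early.

How high is that saddle? The calculation finds a barrier of 5.9 kcal/mol in electronic energy above the complex of the two partners at B3LYP-D3(BJ)/ma-def2-SVP (with p functions on hydrogen) in a conductor-like polarizable continuum model of acetonitrile. Beside it stands a barrier of 12.6 kcal/mol in electronic energy above the complex of the two partners at ωB97M-V/def2-TZVP//B3LYP-D3(BJ)/ma-def2-SVP (with p functions on hydrogen) in a conductor-like polarizable continuum model of acetonitrile. On the height of the climb, the blind forecast of 23.0 kcal/mol for the barrier in electronic energy above the complex of the two partners at B3LYP-D3(BJ)/ma-def2-SVP (with p functions on hydrogen) in a conductor-like polarizable continuum model of acetonitrile lies 17.1 kcal/mol over the calculated value.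

Do N4-C1 and C1-Br8 change together or one after the other? The blind forecast that C1-Br8 would change before N4-C1 along the path has the numbers leaning in its favour: the bond orders put C1-Br8 ahead, though the lead is not wide enough on every measure for a firm call.

As for the shape of the path, the forecast that the path would run in one stage holds: the path has a single stage.

Turn again to N4-C1 and C1-Br8: at 76% of the stretch of the path in which the bonds change the electronic energy at B3LYP-D3(BJ)/ma-def2-SVP (with p functions on hydrogen) in a conductor-like polarizable continuum model of acetonitrile is 4.5 kcal/mol below the complex of the two partners, with N4-C1 at 1.90 Å (bond order 0.65), C1-Br8 at 2.80 Å (0.12).

At 76% of that stretch the path is not yet at its end: the energy there lies 21.7 kcal/mol above the minimum at the product end of the path. The path as a whole has a reaction energy in electronic energy between the minima at the two ends of the path at B3LYP-D3(BJ)/ma-def2-SVP (with p functions on hydrogen) in a conductor-like polarizable continuum model of acetonitrile that comes to -26.2 kcal/mol.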